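How far along its path does the saddle point of this step lie, and where does that stand among the steps of its own class?

Start at the reactant end of the path, where every bond is still as drawn: the molecule is `COC(OC)[C:6]1=[CH:4][CH2:1][N:9]=[N:7][CH2:5]1`. The whole step, read with its labels, is `COC(OC)[C:6]1=[CH:4][CH2:1][N:9]=[N:7][CH2:5]1>>COC(OC)[C:6]([CH:4]=[CH2:1])=[CH2:5].[N:9]#[N:7]`. The step drawn here, read from left to right, is a retro-Diels-Alder loss of dinitrogen from a 3,6-dihydropyridazine to a diene.

Now read the reactant atom by atom. Its ring has six atoms: C6, C4, C1, N9, N7 and C5, in that order around the ring. C6 and C4 share the carbon-carbon double bond of the ring, and N7 and N9 share its nitrogen-nitrogen double bond. Two saturated carbons stand between these double bonds, one on each side: C1 links C4 to N9, and C5 links C6 to N7. C1 and C5 are methylene carbons with two hydrogens each. C4 carries one hydrogen. C6 carries no hydrogen; its third neighbour is the dimethoxymethyl group, a carbon with one hydrogen and two methoxy groups. That group is the one substituent on the ring. It stands on C6, directly next to C5 and C4. The two nitrogens carry neither a hydrogen nor a substituent.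

What has to change? Two bonds break: C1-N9 breaks, and C5-N7 breaks. No new bond forms between atoms that were unbonded. The two nitrogens leave as `[N:9]#[N:7]`: N7-N9, a double bond in the ring, is the triple bond of dinitrogen. Three carbon-carbon bonds change their order: C1-C4 rises to a double bond, C6-C5 rises to a double bond, and C4-C6 drops to a single bond. The four carbons C1, C4, C6 and C5 remain one chain, the diene `[CH2:1]=[CH:4][C:6](=[CH2:5])C(OC)OC`, with methylene ends at C1 and C5. The dimethoxymethyl group stays on C6, now an inner carbon of the diene, and no bond inside that group changes.

How far have C1-N9 and C5-N7 come at the saddle point, and how does that stand beside the rest of the class?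

Energies are electronic, at B3LYP-D3(BJ)/def2-SVP in the gas phase, counted from the minimum at the reactant end of the path; how far a bond has come means the share made of its change in Wiberg bond order between the path's two ends. This step's barrier is 9.2 kcal/mol and its reaction energy -31.3 kcal/mol. The saddle point has C1-N9 at 1.85 Å (bond order 0.58) and C5-N7 at 1.81 Å (bond order 0.60). 38%: so far, on the mean, the two breaking bonds have come at the saddle point; over 274 steps of the class, computed alike, the median is 38%, and the middle eight tenths run from 35% to 41%: this step lies inside that span. Cut in two at their median reaction energy, -31.5 kcal/mol, these steps stand so: the more downhill half has its saddle points at a median of 38%, the other half at 39%: within a point of each other: in this class the two halves do not part; this step is of the less downhill half. Three classes, computed alike and ordered by their median reaction energies, each with that median and, behind it, the median of how far the bonds have come at its saddle points: this step's own class, 274 steps: -31.5 kcal/mol, 38%; 174 steps of the kind a 6 pi electrocyclic ring closure: -22.7 kcal/mol, 40%; 158 steps of the kind a loss of carbon monoxide from a furan-2,3-dione to an alpha-oxoketene: +18.8 kcal/mol, 69%. Within 3 points of the median of this step's class: there lie eight of ten or more of its steps, and so much a next step of the class has to allow for.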